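Which groups sit on the reacting atoms of `O=[S@:8]1[CH2:7][C:3](C2CCC2)=[CH:6][CH2:9][O:1]1`? The ring holds six atoms: S8, C7, C3, C6, C9 and O1. S8 carries a second oxygen outside the ring, doubly bonded, and is joined to the ring oxygen O1 on one side and to the methylene carbon C7 on the other. O1 is bonded to a second methylene carbon, C9. Between the two methylene carbons stands the double bond C3-C6. C3 bears the cyclobutyl group, and C6 bears a single hydrogen.

Which bonds change? The reaction as drawn is `O=[S@:8]1[CH2:7][C:3](C2CCC2)=[CH:6][CH2:9][O:1]1>>O=[S:8]=[O:1].C1CC([C:3](=[CH2:7])[CH:6]=[CH2:9])C1`. C7-S8 breaks and C9-O1 breaks, in the same step. S8 and O1 leave with the outer oxygen as sulfur dioxide. C7-C3 rises to a double bond, C6-C9 rises to a double bond, and C3-C6 drops to a single bond. O1-S8 rises to a double bond. What remains is a diene of four carbons, C7, C3, C6 and C9, with the cyclobutyl group on C3.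

Where is the fork, if both paths break these two bonds? It lies in the name: there is an exo path and an endo path, each with a ring of six reacting atoms at its transition state, and both start from the same reactant.

What should one expect from the structures? The forecaster pictured the two paths as differing only in where the oxygen on S8 points. It reasoned that in the endo shape this oxygen would lie over the forming diene. The forecaster argued that its lone pairs would interact with the developing pi orbitals on C3 and C6. It thought that the sulfur-oxygen dipole would also align favourably with the breaking bonds. The forecaster expected that the endo path would have the lower barrier. It reasoned that a single oxygen would interact less strongly than a carbon-based group would. The forecaster thought that the ring geometry at the transition state would also limit the preference.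

What follows is electronic energy at ωB97M-V/def2-TZVP on geometries from B3LYP-D3(BJ)/def2-SVP in the gas phase wherever nothing else is named, with each barrier counted from the reactant at its lowest located minimum. The order of the two barriers: the blind forecast that the endo path would have the lower barrier holds: the barrier in electronic energy above the reactant at its lowest located minimum at ωB97M-V/def2-TZVP//B3LYP-D3(BJ)/def2-SVP in the gas phase on the exo path, 26.2 kcal/mol, is higher than that on the endo path, 23.1 kcal/mol. The blind forecast of 2.0 kcal/mol for the gap by which the endo path would lie below the other, both barriers taken in electronic energy above the reactant at its lowest located minimum at ωB97M-V/def2-TZVP//B3LYP-D3(BJ)/def2-SVP in the gas phase, came out 1.1 kcal/mol too small, which counts as a hit.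

How does the calculation state the distance between the two paths? The barrier in electronic energy above the reactant at its lowest located minimum at ωB97M-V/def2-TZVP//B3LYP-D3(BJ)/def2-SVP in the gas phase of the endo path lies 3.1 kcal/mol below that of the exo path. On that comparison, the endo path is favoured over the exo path, of the paths computed.

What do the two transition states look like? The bonds to look at are the breaking ones, C7-S8 and C9-O1. Bond orders are Wiberg bond orders in the IAO basis, at B3LYP-D3(BJ)/def2-SVP. Along the reaction coordinate, the transition state is central in both paths. For the progress of the bonds, the two paths are about the same in the mean share of their change in bond order that the two breaking bonds have made, the share of its change in bond order that C7-S8 has made, the share of its change in bond order that C9-O1 has made and the synchronicity, all at the transition state.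

And the far side of the reaction? Both paths end at `O=S=O` and `C=CC(=C)C1CCC1`. The reaction energy in electronic energy between the separate, relaxed molecules of the two sides at ωB97M-V/def2-TZVP//B3LYP-D3(BJ)/def2-SVP in the gas phase on the exo path, 10.3 kcal/mol, and that on the endo path, 10.4 kcal/mol, are about the same.

A second pair of barriers stands beside the first: the barrier in electronic energy above the reactant at its lowest located minimum at B3LYP-D3(BJ)/def2-SVP in the gas phase on the exo path, 21.9 kcal/mol, is higher than that on the endo path, 19.6 kcal/mol.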